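On the furan `Br[c:6]1[cH:4][cH:3][cH:2]o1`, bromine sits on C6, while C2, on the other side of the ring oxygen, carries hydrogen. The aldehyde `[O:1]=[CH:7]CF` brings C7 and O1, and the methylene next to C7 carries fluorine. The fluoro member is drawn as `Br[c:6]1o[cH:2][cH:3][cH:4]1.FC[CH:7]=[O:1]>>FC[C@H:7]1[C@@:6]2(Br)O[C@H:2]([CH:3]=[CH:4]2)[O:1]1`. Two bonds form, C6-C7 and C2-O1. In the drawn product, C7-O1 drops to a single bond and C4-C3 rises to a double bond. The methoxycarbonyloxy member keeps the same furan and takes `COC(=O)OC[CH:7]=[O:1]` as its aldehyde. The one change is the group on the methylene, where the methoxycarbonyloxy group replaces fluorine. That methylene stands next to C7 and gains no bond itself.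

The forecaster reasoned that the furan would supply the electrons and that the carbonyl would accept them. It reasoned that anything draining electron density from C7 should make the aldehyde a better partner and should bring the barrier down. The forecaster thought fluorine would pull harder on C7 from its place one carbon away. The forecaster mistakenly expected the lone pairs of the oxygen in the methoxycarbonyloxy group to give some density back along the chain, though the saturated methylene keeps them out of conjugation with C7. The forecaster expected the fluoro member to have the lower barrier and guessed a size for the gap.

The setting, unless another is named: electronic energy, ωB97M-V/def2-TZVP//B3LYP-D3(BJ)/def2-SVP, the gas phase, with a barrier measured from the separated molecules. On the order of the two members, the blind forecast that the fluoro member would have the lower barrier holds: the barrier in electronic energy above the separated molecules at ωB97M-V/def2-TZVP//B3LYP-D3(BJ)/def2-SVP in the gas phase for the fluoro member, 23.2 kcal/mol, is lower than that for the methoxycarbonyloxy member, 24.4 kcal/mol. As for the size of the gap, the blind forecast of 1.5 kcal/mol for the gap by which the fluoro member would lie below the other, both barriers taken in electronic energy above the separated molecules at ωB97M-V/def2-TZVP//B3LYP-D3(BJ)/def2-SVP in the gas phase, came out 0.3 kcal/mol too large, which counts as a hit. Going from fluorine to the methoxycarbonyloxy group on that methylene, the barrier in electronic energy above the separated molecules at ωB97M-V/def2-TZVP//B3LYP-D3(BJ)/def2-SVP in the gas phase of the methoxycarbonyloxy member lies 1.2 kcal/mol above that of the fluoro member.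

Now the two transition states, each exo, with the reacting atoms in a ring of six. Bond orders are Wiberg bond orders in the IAO basis, at B3LYP-D3(BJ)/def2-SVP. C6-C7 stands beside the changed methylene, and C2-O1 stands at the other end of the ring. For these two bonds, the two members are about the same in the mean share of their change in bond order that the two forming bonds have made, the share of its change in bond order that C6-C7 has made, the share of its change in bond order that C2-O1 has made and the synchronicity, all at the transition state. Along the path, the transition state is central in both members. At the end of the step, the reaction energy in electronic energy between the separate, relaxed molecules of the two sides at ωB97M-V/def2-TZVP//B3LYP-D3(BJ)/def2-SVP in the gas phase for the fluoro member, -2.6 kcal/mol, and that for the methoxycarbonyloxy member, -1.7 kcal/mol, are about the same. A final comparison uses the method of the geometries alone, and there the barrier in electronic energy above the separated molecules at B3LYP-D3(BJ)/def2-SVP in the gas phase for the methoxycarbonyloxy member, 22.7 kcal/mol, is higher than that for the fluoro member, 20.9 kcal/mol.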